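The bonds to be made and broken are read from `[CH2:8]=[CH:6]CN(c1[c:4]c(ccc1C)CC1(CC1)C(O)=O)C([C@H](c1ccc(cc1)Cl)[C@@H](C)C(F)(F)F)=O>>c1([C@H]([C@@H](C)C(F)(F)F)C(N2c3c(C)ccc([c:4]3[C@@H:6](C2)[CH2:8])CC2(C(O)=O)CC2)=O)ccc(cc1)Cl`. C6-C4 is made, C8-C6 turns into a single bond, and as drawn no bond is broken. The change drawn is a closure of a five-membered ring by an aryl radical on an allyl group. In the reactant, C4 is the ring carbon with the open valence. Its two ring neighbours carry the amide nitrogen and a methylene group linked to a cyclopropane ring that bears a carboxylic acid group. That nitrogen also holds the acyl group, with its chlorophenyl and trifluoromethyl substituents, and the allyl group, whose inner carbon is C6 and whose terminal carbon is C8. In the product, C6 is a ring atom and C8 is a methylene group carrying the open valence, outside the new ring.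

Two questions concern the transition state. How far apart are C6 and C4 there? And what length does C8-C6 have, beside its lengths in the reactant and the product? The calculation shows C6-C4 at 2.31 Å in the transition structure and C8-C6 at 1.34 Å in the transition state. For the two alkene carbons, the optimised structures on either side have C8-C6 measuring 1.32 Å at the path's reactant end and C8-C6 at 1.48 Å at the path's product end. The new bond itself stands as C6-C4 at 1.53 Å at the product end of the path.

How high is the barrier to this closure, and where does the step finish on the energy scale? Now the energies: values are gas-phase free energy (298 K, 1 atm, low modes treated after Grimme), counted from the reactant-side minimum. Both energies and geometries rest on a neural network potential, OrbMol v2. For the closure the calculation yields a barrier of 3.2 kcal/mol. Over the step as drawn, the computed result is a -32.7 kcal/mol reaction energy from one end of the path to the other. The path started from one starting conformer. The potential imitates ωB97M-V/def2-TZVPD.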